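On both sides of the step every bond stays in place, and start and end are drawn alike, with the same atoms joined in the same order. The molecule is `c1(NC(=O)c2cnn(c2N)-c2ccccc2)c[c:5]([cH:2]cc1C)[C:8]([NH:7][c:6]1n(C)nc[cH:1]1)=[O:4]`. The step is a rotation around the bond from carbon to nitrogen in an N-aryl amide. C8 carries O4 and is bonded to C5 of a benzene ring, and C2 is a ring neighbour of C5. That benzene ring also holds a methyl group and, through another amide, a pyrazole ring bearing an amino group and a phenyl group. N7 carries H7 and is bonded to C6 of a separate pyrazole ring, in which C1 is one neighbour of C6 and a nitrogen with a methyl group is the other. The neural network potential OrbMol v2 yielded the geometries and energies. O4 and C5 stay attached to C8, while H7 and C6 stay attached to N7 and travel around the axis C8-N7.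

The drawing leaves several matters open. Which atom stands beside O4 at each end of the motion? On which faces of the carbonyl do the groups on N7 lie at the saddle point? Does C8-N7 stretch there, and does N7 fold into a pyramid? What do the rings do while the amide turns? How much energy does the climb take, and where does the step end?

Begin with the groups on the axis. Before the turn C6 stands on the side of O4, and after the turn H7 does. Before the turn the dihedral angle O4-C8-N7-H7 is about -165°, at the saddle point 71°, after the turn about 5°. The torsion angle O4-C8-N7-C6 reads -58° at the saddle, against about -5° before the turn and about -170° after the turn. At the saddle point both groups on N7 lean toward O4, one on each face of the carbonyl plane.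

Now take the bonds at the centre of the amide. At the saddle point C8-N7 is 1.45 Å; it is 1.38 Å before the turn and 1.38 Å after the turn. At the transition state the total of the bond angles around N7 comes to about 335°; it is 358° before the turn and 360° after the turn. Only one of the two ways over the top was followed. C8-O4 is 1.21 Å before the turn, 1.20 Å in the transition structure and 1.21 Å after the turn.

The rings come next. The twist about C5-C8 (zero when flat) is about 20° before the turn, about 10° at the saddle and about 35° after the turn. Before the turn the twist about N7-C6 (zero when flat) is about 60°, at the transition state about 90°, after the turn about 60°.

Now the energies. Gas-phase electronic energy is meant, measured from the starting minimum, except where stated. The turn takes a climb of 15.8 kcal/mol in electronic energy to the saddle point and carries a free energy barrier of 15.4 kcal/mol at 298 K (low modes treated after Grimme). The path was traced from one starting conformer. The step ends 1.3 kcal/mol above its start in electronic energy. The profile also contains a return barrier of 14.5 kcal/mol in electronic energy. The free energy of the step at 298 K comes to 1.5 kcal/mol. The potential imitates ωB97M-V/def2-TZVPD.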